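Read the groups first, on the reaction as drawn: `C/[C:8](C1OCCO1)=[S+:3]\[O-:4].CC(=O)[C:1]#[CH:6]>>CC(=O)[C:1]1=[CH:6][C@:8](C)(C2OCCO2)[S:3][O:4]1`. On one partner, C8 carries a methyl group and a dioxolane ring and is double-bonded to S3, which carries O4. S3 bears the formal positive charge and O4 the formal negative one. On the other partner, C1 carries an acetyl group and C6 carries a hydrogen. In the product, C8-C6 and O4-C1 are new bonds, and a five-membered ring closes through C1, C6, C8, S3 and O4. C8-S3 drops to a single bond, and the triple bond C6-C1 becomes a double bond.

The step drawn here, read from left to right, is a 1,3-dipolar cycloaddition of a sulfine (a thiocarbonyl oxide) to an alkyne.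

From the structures one would expect the ketone to help, because conjugation with it should lower the empty orbital of the triple bond and bring it close to the filled orbital of the sulfine. The forecaster reasoned that two things would push the other way. It thought C8 would be hard to approach on its way to a quaternary centre. It argued that the sulfine would have to give up delocalization of charge onto oxygen. For the reaction energy, trading a triple bond for a double bond and two pi interactions for two sigma bonds should release energy. The forecaster argued that the new double bond would stay conjugated with the ketone and the ring oxygen. It judged that the weak sulfur-oxygen single bond and the quaternary centre would take some of this back. It expected a clearly exothermic value that would stay short of extreme.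

Now for the numbers a chemist can use. What follows is electronic energy at ωB97M-V/def2-TZVP on geometries from B3LYP-D3(BJ)/def2-SVP in the gas phase wherever nothing else is named, with each barrier counted from the separated molecules. The calculation gives a barrier of 19.3 kcal/mol in electronic energy above the separated molecules at ωB97M-V/def2-TZVP//B3LYP-D3(BJ)/def2-SVP in the gas phase. The blind forecast of 17.0 kcal/mol for the barrier in electronic energy above the separated molecules at ωB97M-V/def2-TZVP//B3LYP-D3(BJ)/def2-SVP in the gas phase lies 2.3 kcal/mol under the calculated value.

Zero-point energy comes next, and the saddle point stands at a barrier of 20.5 kcal/mol in electronic energy with zero-point energy above the separated molecules at ωB97M-V/def2-TZVP//B3LYP-D3(BJ)/def2-SVP in the gas phase. As enthalpy, the same saddle point carries a barrier of 19.8 kcal/mol in enthalpy above the separated molecules at ωB97M-V/def2-TZVP//B3LYP-D3(BJ)/def2-SVP in the gas phase. Free energy is the next kind to try, and there the step has a barrier of 34.1 kcal/mol in free energy (harmonic, 1 atm) above the separated molecules at ωB97M-V/def2-TZVP//B3LYP-D3(BJ)/def2-SVP in the gas phase.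

The treatment of low modes after Grimme places the entropy of each vibration between that of a harmonic oscillator and that of a free rotor, the softer the vibration the closer to the rotor, while zero-point energy and enthalpy stay harmonic. With low modes handled this way, the step has a barrier of 34.7 kcal/mol in free energy (low modes after Grimme, 1 atm) above the separated molecules at ωB97M-V/def2-TZVP//B3LYP-D3(BJ)/def2-SVP in the gas phase. The standard state is the remaining choice, and here the step has a barrier of 32.8 kcal/mol in free energy (low modes after Grimme, 1 M) above the separated molecules at ωB97M-V/def2-TZVP//B3LYP-D3(BJ)/def2-SVP in the gas phase. The harmonic treatment at that standard state comes to a barrier of 32.2 kcal/mol in free energy (harmonic, 1 M) above the separated molecules at ωB97M-V/def2-TZVP//B3LYP-D3(BJ)/def2-SVP in the gas phase.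

What matters at the end is the ring product. The path shows a -48.0 kcal/mol reaction energy in electronic energy between the minima at the two ends of the path at ωB97M-V/def2-TZVP//B3LYP-D3(BJ)/def2-SVP in the gas phase. It also shows a -56.1 kcal/mol reaction energy in electronic energy between the minima at the two ends of the path at B3LYP-D3(BJ)/def2-SVP in the gas phase. The two sides have a -56.3 kcal/mol reaction energy in electronic energy between the separate, relaxed molecules of the two sides at ωB97M-V/def2-TZVP//B3LYP-D3(BJ)/def2-SVP in the gas phase. On the energy of the whole reaction, the blind forecast of -38.0 kcal/mol for the reaction energy in electronic energy between the separate, relaxed molecules of the two sides at ωB97M-V/def2-TZVP//B3LYP-D3(BJ)/def2-SVP in the gas phase lies 18.3 kcal/mol over the calculated value.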